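`C[CH:2]=[N+:6]=[N-:8].C[C:5](C)=[N:4]C(F)(F)F`

Study notes on one diazo step, written for later.

The ring to keep in view has five atoms: C2, N6 and N8 from the diazo compound, C5 and N4 from the imine. The step as drawn, with labels on those atoms: `C[CH:2]=[N+:6]=[N-:8].C[C:5](C)=[N:4]C(F)(F)F>>C[C@H:2]1[N:6]=[N:8][N:4](C(F)(F)F)[C:5]1(C)C`. As drawn, from left to right, this step is a 1,3-dipolar cycloaddition of a diazo compound to an imine.

Left side, one partner at a time. In `C[CH:2]=[N+:6]=[N-:8]` the three atoms C2, N6 and N8 form a chain, with a formal plus charge on N6 and a formal minus charge on N8. C2 carries one methyl group and one hydrogen. In `C[C:5](C)=[N:4]C(F)(F)F` C5 carries two methyl groups and is joined by a double bond to N4, and N4 carries the trifluoromethyl group. Right side: `C[C@H:2]1[N:6]=[N:8][N:4](C(F)(F)F)[C:5]1(C)C` has all five atoms in one ring, in the order C2, N6, N8, N4, C5 and back to C2. N6 and N8 are joined there by a double bond, and the formal charges are gone. The methyl groups stay on C2 and C5, and the trifluoromethyl group stays on N4. Reading the two sides against each other, two bonds form: C2-C5 closes the ring on the carbon side and N8-N4 closes it on the nitrogen side. C5-N4 drops to a single bond, and C2-N6 drops to a single bond as well.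

Now along the path, starting from the reactant end. For the energies, barriers are counted from the complex of the two partners; unless something else is named they are given in electronic energy, in the gas phase, at B3LYP-D3(BJ)/def2-SVP. For the bonds, charges are IAO charges and bond orders are Wiberg bond orders in the IAO basis. The pairs to watch are C2 with C5 and N8 with N4. 3% into the stretch of the path in which the bonds change, the electronic energy at B3LYP-D3(BJ)/def2-SVP in the gas phase stands at 5.7 kcal/mol above the complex of the two partners; C2-C5 is 2.59 Å long (bond order 0.09), N8-N4 is 2.64 Å long (0.04).

Where does the transition state lie? The transition state lies at 39% of the stretch of the path in which the bonds change. For the climb to that saddle point the calculation finds a barrier in electronic energy above the complex of the two partners at B3LYP-D3(BJ)/def2-SVP in the gas phase that comes to 15.3 kcal/mol. Beside it stands a barrier in electronic energy above the complex of the two partners at ωB97M-V/def2-TZVP//B3LYP-D3(BJ)/def2-SVP in the gas phase that comes to 16.0 kcal/mol.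

How far have C2-C5 and N8-N4 come at the transition state? The two forming bonds have made 37% of their change in bond order at the transition state, on average: by that measure (under 40% early, over 60% late) it is early; where it lies on the way, in per cent of the stretch, is another measure. Which of these two bonds has come further? C2-C5 is further along than N8-N4 at the transition state.

Do C2-C5 and N8-N4 change together or one after the other? Along the path N8-N4 lags behind C2-C5. In the calculation, C2-C5 reaches half of its change at 38% of the stretch of the path in which the bonds change, and N8-N4 reaches half of its change at 65% of that stretch. The path has a single stage.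

Look again at C2 with C5 and N8 with N4. 97% into the stretch of the path in which the bonds change, the electronic energy at B3LYP-D3(BJ)/def2-SVP in the gas phase stands at 8.7 kcal/mol below the complex of the two partners; C2-C5 is 1.56 Å long (bond order 0.95), N8-N4 is 1.51 Å long (0.94). At 97% of that stretch the path is not yet at its end: the energy there lies 9.0 kcal/mol above the minimum at the product end of the path. Over the whole path the calculation gives a reaction energy of -17.7 kcal/mol in electronic energy between the minima at the two ends of the path at B3LYP-D3(BJ)/def2-SVP in the gas phase.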